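`C[S@@:2]([CH2:6][CH3:1])=[N:4]S(=O)(=O)c1cccc(F)c1`

What bonds change in the step of this sulfur compound, and how is the barrier of that step to be carried over to a further step of its class? S2 is bonded to a methyl group and to an ethyl group, and it carries a double bond to N4. The ethyl group is attached through its methylene carbon C6; its terminal carbon is C1, and one of the hydrogens on C1 is named H1. N4 bears a sulfonyl group, whose sulfur carries an aryl ring with a fluorine meta to that sulfur. S2 is a stereocentre as drawn. The reaction as drawn is `C[S@@:2]([CH2:6][CH3:1])=[N:4]S(=O)(=O)c1cccc(F)c1>>[CH2:1]=[CH2:6].C[S:2][NH:4]S(=O)(=O)c1cccc(F)c1`.

The step drawn here, read from left to right, is a syn elimination of a sulfilimine over five centres, the nitrogen taking the beta hydrogen, giving an alkene and a sulfenamide.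

Two bonds break and one forms. H1-C1 breaks and H1-N4 forms, which moves H1 from the terminal carbon of the ethyl group onto the nitrogen. C6-S2 breaks, which detaches the two-carbon unit from sulfur. C1-C6 rises to a double bond. The single reactant gives two products. One is ethene, `[CH2:1]=[CH2:6]`, in which C1 and C6 are both methylene ends. The other is `C[S:2][NH:4]S(=O)(=O)c1cccc(F)c1`: S2 now bears the methyl group and a single bond to nitrogen, and is a stereocentre no longer, while N4 now bears the former H1 as a new substituent beside S2 and the sulfonyl group.

Harmonic frequencies, geometries and energies all come from B3LYP-D3(BJ)/def2-SVP, gas phase; both barriers are heights above the reactant at its lowest located minimum; throughout this class one molecule passes through the saddle point. Zero-point energy is what a molecule's vibrations keep at absolute zero; a barrier takes in its change from starting point to saddle point. This step has an electronic barrier of 23.1 kcal/mol; with zero-point energy it stands at 19.6 kcal/mol: a correction of -3.5 kcal/mol. 95 of this class's steps give a median correction of -3.7 kcal/mol; their middle four fifths span -3.9 kcal/mol to -3.5 kcal/mol; the step told here lies at the upper end of that range. With 3.7 kcal/mol taken off, the electronic barrier met the barrier with zero-point energy within 0.2 kcal/mol in at least four of five counted steps; the same serves for a further step of the class. For this step the median correction gives 19.4 kcal/mol, the computed barrier 19.6 kcal/mol: a gap of 0.2 kcal/mol, inside the margin.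

How often such an estimate holds was counted on some computed cases of the class; for further cases it may hold less often.

B3LYP-D3(BJ)/def2-SVP puts this step's electronic barrier too low: on the same geometries ωB97M-V/def2-TZVP gives 35.6 kcal/mol.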